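`C[C:5](=[O:7])[O:6][CH2:9][CH2:2]OC=O`

What does this diester turn into when it splits, and which bonds change on the way?

Start with the ring of six reacting atoms in which the bonds change: H2, C2, C9, O6, C5 and O7, in the step `C[C:5](=[O:7])[O:6][CH2:9][CH2:2]OC=O>>C[C:5]([OH:7])=[O:6].O=CO[CH:2]=[CH2:9]`. The step drawn here, read from left to right, is an ester pyrolysis (syn elimination of an acid from a carboxylic or carbonic ester).

The left side holds one molecule, `C[C:5](=[O:7])[O:6][CH2:9][CH2:2]OC=O`, the diester of ethylene glycol, with an acetate on C9 and a formate on C2. The right side holds two molecules: acetic acid, `C[C:5](=[O:6])[OH:7]`, and vinyl formate, `[CH2:9]=[CH:2]OC=O`. The new bond on the product side is H2-O7, between the hydrogen of C2 and the carbonyl oxygen of the acetate. Gone are H2-C2 and C9-O6. C2-C9 rises to a double bond, the vinyl unit of the product formate. O6-C5 rises to a double bond and C5-O7 drops to a single bond: O7 is the hydroxyl oxygen of the acid, O6 its carbonyl oxygen. C5 carries a methyl group, C9 is a methylene carbon, and C2 carries the formate oxygen beside H2.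

The level is B3LYP-D3(BJ)/def2-SVP in the gas phase, for geometries and harmonic frequencies too; for both reaction energies the reactant side's energy is taken off the product side's: a difference between the separate, relaxed molecules of the two sides; in this class one molecule becomes two. The correction of this step is -3.5 kcal/mol: its reaction energy is 19.7 kcal/mol in electronic energy and 16.2 kcal/mol with zero-point energy. Zero-point energy is what vibrations hold even at absolute zero; where one molecule splits, some of its vibrations turn into translation and rotation of the two parts, which takes from the product side's zero-point energy. Class aside, over 8,144 computed steps in which one molecule becomes two, none larger than 24 non-hydrogen atoms, the correction has a median of -3.8 kcal/mol, and four in five lie between -5.0 kcal/mol and -2.4 kcal/mol; for any such step of a class not counted here: take 3.8 kcal/mol off its electronic reaction energy; margin 1.4 kcal/mol. Among 226 counted steps of this class the median correction is -3.0 kcal/mol; -3.5 kcal/mol to -2.4 kcal/mol holds four in five; this step lies at the lower end of that range. On a further step of the class the estimate of the reaction energy with zero-point energy is its electronic reaction energy less 3.0 kcal/mol, give or take 0.6 kcal/mol, that range's farthest reach from its median; a margin here is on the correction alone, not on the reaction energy's own accuracy. Here the rule by the count of molecules yields 15.9 kcal/mol and the calculation 16.2 kcal/mol: a gap of 0.3 kcal/mol, inside that rule's margin of 1.4 kcal/mol. With the class known, 19.7 kcal/mol less 3.0 kcal/mol comes to 16.7 kcal/mol, which leaves 0.5 kcal/mol to the computed 16.2 kcal/mol, inside the class's margin of 0.6 kcal/mol; of the two the rule by the count of molecules lands nearer.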